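`[N-:4]=[N+:3]=[O:5].COC[CH:1]=[CH2:9]>>COC[C@@H:1]1[O:5][N:3]=[N:4][CH2:9]1`

`[N-:4]=[N+:3]=[O:5].C1CC1[CH:1]=[CH2:9]>>C1CC1[C@@H:1]1[O:5][N:3]=[N:4][CH2:9]1`

The pair shown is made of two reactions of a single class: each time, from left to right as drawn, a 1,3-dipolar cycloaddition of nitrous oxide to an alkene.

Same in both: the left-hand side is nitrous oxide, the chain N4, N3, O5 with N3 in the middle, plus an alkene whose double bond joins C1 to the methylene end C9. The right-hand side is one molecule, a five-membered ring of C1, O5, N3, N4 and C9. Two bonds exist only on the right: O5-C1 and N4-C9 are new. O5-N3 drops to a single bond, and so does C1-C9. No bond is gone outright. The one changed group sits on C1. In the methoxymethyl member it is a chain running from C1 through a methylene and an ether oxygen to a methyl; in the cyclopropyl member it is a three-membered carbon ring bound through one of its carbons. On the left that C1 is an alkene carbon, on the right a ring carbon bonded to O5, so on both sides the group stands directly on an atom whose bonds change.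

The same structures, those optimised in the gas phase, are used in both media; the reaction energies compared are electronic ones, from the single level B3LYP-D3(BJ)/def2-SVP; for both members the reaction energy is taken between the separate, relaxed molecules of the two sides, right-hand side less left-hand side; reaction energies are ranked with their signs, the more negative being the lower, and not ranked at 1.0 kcal/mol or less apart.

Taken in the gas phase, the reaction energy is -10.0 kcal/mol in the methoxymethyl member's case and -8.5 kcal/mol in the cyclopropyl member's, so that the methoxymethyl member lies 1.5 kcal/mol lower.

In a conductor-like polarizable continuum model of acetonitrile the methoxymethyl member shows a reaction energy of -11.8 kcal/mol, the cyclopropyl member one of -10.5 kcal/mol; the two differ by 1.3 kcal/mol, with the methoxymethyl member the lower.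

Subtracting the methoxymethyl member's reaction energy from the cyclopropyl member's gives the energy of a formal exchange: the cyclopropyl member's reaction forwards, the methoxymethyl member's backwards.

As the medium changes, the methoxymethyl member's reaction energy shifts by -1.8 kcal/mol, the cyclopropyl member's by -2.0 kcal/mol; the difference reads +1.5 kcal/mol in the gas phase and +1.3 kcal/mol in the conductor-like model of acetonitrile and so changes by 0.2 kcal/mol.

In this class, where 242 pairs of 211 reactions are counted, a pair's difference changes by a median of 0.6 kcal/mol, against 1.8 kcal/mol for a reaction energy alone, both as sizes; in eight pairs out of ten the change is 1.3 kcal/mol or less; of 177 pairs with a lower member in the gas phase, that member is still the lower in the conductor-like model of acetonitrile in 161, the other one in 1, and the call is too close in 15; this pair is one of the pairs counted for the class.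

Given a further pair from this class, the difference in the gas phase serves as the estimate in the conductor-like model of acetonitrile, to within 1.3 kcal/mol eight times out of ten; the lower member stays the lower in 161 of 177 pairs that can be ranked; single reaction energies are shifted at least twice as much, 1.8 kcal/mol against 0.6 kcal/mol in the median; agreement between the two settings is counted; the accuracy of the continuum model is a separate matter.

For this pair the rule is off by 0.2 kcal/mol, a miss within the 1.3 kcal/mol that covers eight pairs in ten; the methoxymethyl member stays the lower member, in the gas phase and in the conductor-like model of acetonitrile.

How often such an estimate holds was counted on some computed cases of the class; for further cases it may hold less often.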